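The job in `COC(OC)c1cc[c:6]([O:1][C:8](SC)=[S:5])cc1>>COC(OC)c1cc[c:6]([S:5][C:8](SC)=[O:1])cc1` is to make the new bond C6-S5 and to break C6-O1. The step drawn here, read from left to right, is a 1,3 shift of an aryl group from oxygen to sulfur in O-aryl thiono compounds.

On the left stands `COC(OC)c1cc[c:6]([O:1][C:8](=[S:5])SC)cc1`. Its core is a benzene ring with two groups set para to each other. One is a dimethyl acetal: a carbon on the ring that carries one hydrogen and two methoxy groups. The other group starts at C6, a ring carbon with two ring carbons as neighbours. C6 bears O1, and O1 links the ring to C8. C8 is a thiocarbonyl carbon: it holds S5 by a double bond and carries a methylthio group as its third substituent. In this molecule the oxygen is the atom with two single bonds, and the sulfur S5 is the terminal atom with one partner.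

On the right stands `COC(OC)c1cc[c:6]([S:5][C:8](=[O:1])SC)cc1`. Here C6 bears S5, and S5 links the ring to C8. O1 is a terminal atom on C8, which has become a carbonyl carbon: O1-C8 rises to a double bond, and C8-S5 drops to a single bond. The carbonyl carbon in this molecule has sulfur on both of its single bonds, S5 on the ring side and the methylthio sulfur on the other. The ring carbon C6 has exchanged an oxygen substituent for a sulfur one, and O1 and S5 have traded their roles at the two ends of the three-atom unit around C8.

The comparison is of electronic energies in the gas phase; the two levels differ in how the energy is computed, not in the structures: the geometries are those of B3LYP-D3(BJ)/def2-SVP; each reaction energy is taken between the reactant and the product, each at its lowest located minimum. This step's reaction energy reads -13.6 kcal/mol at M06-2X/def2-TZVP and -14.8 kcal/mol at ωB97M-V/def2-TZVP: the reaction energy shifts by -1.2 kcal/mol. For this class (253 counted steps), the median shift is -1.2 kcal/mol, with eight of ten between -1.5 kcal/mol and -1.1 kcal/mol; among those counted, this step lies inside that span. For a further step of this class, take 1.2 kcal/mol off the value at M06-2X/def2-TZVP, and the result estimates that step's reaction energy at ωB97M-V/def2-TZVP, usually to within 0.3 kcal/mol (how far that span reaches from its median); the margin is on the shift between the two levels alone, not on how accurate either level is. Worked on this step, -13.6 kcal/mol less 1.2 kcal/mol makes -14.8 kcal/mol: the value at ωB97M-V/def2-TZVP, to the tenth; without the median shift the two values lie 1.2 kcal/mol apart.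

How often such an estimate holds was counted on some computed cases of the class; for further cases it may hold less often.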